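`C[C@H:5]1[CH:1]=[C:7](c2ccccc2Cl)[CH2:3][N:8]=[N:4]1`

A methyl group on C5 and an ortho-chlorophenyl group on C7 are the substituents that stand at the reacting atoms of `C[C@H:5]1[CH:1]=[C:7](c2ccccc2Cl)[CH2:3][N:8]=[N:4]1>>C/[CH:5]=[CH:1]/[C:7](c1ccccc1Cl)=[CH2:3].[N:8]#[N:4]`. As drawn, from left to right, this step is a retro-Diels-Alder loss of dinitrogen from a 3,6-dihydropyridazine to a diene.

The reactant `C[C@H:5]1[CH:1]=[C:7](c2ccccc2Cl)[CH2:3][N:8]=[N:4]1` is a six-membered ring of four carbon atoms and two nitrogen atoms, read in order as C5, C1, C7, C3, N8 and N4. The two nitrogen atoms are neighbours, joined by the N8-N4 double bond, and each has one ring carbon as its other partner: N4 is bonded to C5, and N8 is bonded to C3. C5 is a stereocentre and bears the methyl group and one hydrogen. C3 is a methylene carbon, with two hydrogens and no further substituent. The one carbon-carbon double bond of the ring is C1-C7: C1 bears one hydrogen, and C7 bears the aryl group, whose chlorine stands on the ring carbon next to the point of attachment. C5 is attached to this double bond through C1, and C3 through C7.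

C5-N4 breaks and C3-N8 breaks, which opens the ring at both carbon-nitrogen bonds. N8-N4 rises to a triple bond, and the two nitrogen atoms leave as dinitrogen, `N#N`. In the carbon chain, C1-C7 drops to a single bond, C5-C1 rises to a double bond, and C7-C3 rises to a double bond. The product `[CH2:3]=[C:7](/[CH:1]=[CH:5]/C)c1ccccc1Cl` is an open-chain diene: the new C5-C1 double bond is drawn trans, with C5 bearing the methyl group and one hydrogen and no longer a stereocentre, and C3 is now a terminal methylene carbon.

The geometries come from B3LYP-D3(BJ)/def2-SVP; the barriers, electronic energies in the gas phase, count from the reactant at its lowest located minimum. Between B3LYP/def2-SVP and B3LYP-D3(BJ)/def2-SVP this step's barrier moves by 0.0 kcal/mol: from 10.0 kcal/mol to 10.0 kcal/mol. Over 326 steps of the class, computed alike, that change has a median of -0.2 kcal/mol; its middle eight tenths run from -0.8 kcal/mol to +0.4 kcal/mol: this step lies inside that span. The class's median move, -0.2 kcal/mol, is small: what counts on a next step of this class computed alike is the allowance: the barrier at B3LYP/def2-SVP with the median added came within 0.6 kcal/mol of the barrier at B3LYP-D3(BJ)/def2-SVP in eight of ten or more of these steps. For this step the sum is 9.8 kcal/mol and the barrier at B3LYP-D3(BJ)/def2-SVP 10.0 kcal/mol: 0.2 kcal/mol apart, within the allowance.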